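Two bonds have to break in `CC(=O)OC[C:3]1(COC(C)=O)[N:7]=[N:2][CH2:8][S:6]1>>CC(=O)OC[C-:3](COC(C)=O)[S+:6]=[CH2:8].[N:7]#[N:2]`: C8-N2 and N7-C3. As drawn, N2-N7 rises to a triple bond and leaves as dinitrogen, and C8-S6 rises to a double bond.

As drawn, from left to right, this step is a loss of dinitrogen from a 2,5-dihydro-1,3,4-thiadiazole to a reactive thiocarbonyl ylide, which goes on to a thiirane in the Barton-Kellogg olefination.

Let us look at what sits around those atoms. The ring in the reactant has five members. C3 is bonded to N7 and S6 and carries two identical arms, each a methylene bound to an acetate ester. C8 is a plain methylene between N2 and S6. The product as drawn has a formal negative charge on C3 and a formal positive charge on S6.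

So we have some questions for the board. How stretched are the two breaking bonds at the transition state? How far has each one come? Where between reactant and product does the transition state lie, and does the path pause anywhere on the way?

We start from the reactant, with C8-N2 measuring 1.47 Å at the reactant end of the path and N7-C3 measuring 1.50 Å. The transition state has lengths of 1.92 Å for C8-N2 and 2.10 Å for N7-C3 at the transition state.

Now for bond orders and charges. The charges are IAO charges and the bond orders are of Wiberg's kind, in the IAO basis, at B3LYP-D3(BJ)/def2-SVP. In these terms, C8-N2 has made 49% of its change in bond order at the transition state, and N7-C3 has made 57% of its change in bond order. For the two bonds that gain order, we find a bond order of 2.46 for N2-N7 and a bond order of 1.22 for C8-S6.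

Does the negative charge drawn on C3 show up yet? Here C3 carries a charge of -0.01 e on C3 at the reactant end of the path and a charge of -0.15 e on C3 at the transition state.

As for the position on the path, this is a central transition state, and the path runs in one stage.

How high is the climb? Unless the sentence names something else, read every energy as free energy (low modes after Grimme, 1 atm) at ωB97M-V/def2-TZVP on geometries from B3LYP-D3(BJ)/def2-SVP in the gas phase and every barrier as measured from the minimum at the reactant end of the path. The calculation gives a barrier that comes to 24.6 kcal/mol in free energy (low modes after Grimme, 1 atm) above the minimum at the reactant end of the path at ωB97M-V/def2-TZVP//B3LYP-D3(BJ)/def2-SVP in the gas phase.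

And where does the step end? It ends with a reaction energy of -5.4 kcal/mol in free energy (low modes after Grimme, 1 atm) between the minima at the two ends of the path at ωB97M-V/def2-TZVP//B3LYP-D3(BJ)/def2-SVP in the gas phase.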